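Methoxy groups sit on both carbons of the ring double bond in `CO[C:5]1=[C:6](OC)[C@@H:8](C(F)F)[C:1]1=O`, and a carbonyl group and a saturated carbon complete a four-membered ring. The labels fix the places: C5 and C6 are the two alkene carbons, each with its methoxy group; C1 is the carbonyl carbon, bonded to C5; C8 lies between C1 and C6 and carries one hydrogen and the difluoromethyl group. Drawn from left to right, the step is `CO[C:5]1=[C:6](OC)[C@@H:8](C(F)F)[C:1]1=O>>CO[C:5](/[C:6](OC)=[CH:8]\C(F)F)=[C:1]=O`. As drawn, from left to right, this step is an electrocyclic ring opening of a cyclobutenone to a vinylketene. Reading the two sides against each other, C1-C8 breaks, C1-C5 rises to a double bond, C6-C8 rises to a double bond and C5-C6 drops to a single bond. On the right-hand side C1 is the central carbon of the ketene and keeps its oxygen, C5 keeps its methoxy group and stands between C1 and C6, and C8 keeps its hydrogen and its difluoromethyl group.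

From these structures one would expect a single motion. The forecaster reasoned that the electrons of the ring double bond would shift in the same event that breaks the ring bond. It concluded that there should be no intermediate and no second event, so that the path should run as one smooth stage. The forecaster judged the ketene an energetically modest product, so the step should be roughly thermoneutral to mildly endothermic and the transition state should lie around the middle of the path. The height of the barrier was thought to depend on the substituents. The forecaster mistakenly took the difluoromethyl group on C8 to rotate outward (the drawn product has it turned inward, cis to C5) and thought that it should not add much to the barrier. The forecaster reasoned that the methoxy group on C6 could conjugate with the developing ketene system, and that this donor should take a little off a reference barrier for the bare ring.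

The path itself can now be followed, and energies enter here. Unless something else is named, an energy here is an electronic energy at B3LYP-D3(BJ)/def2-SVP in the gas phase, and a barrier is counted from the minimum at the reactant end of the path. The bond orders are of Wiberg's kind, in the IAO basis. On the climb, the place to look is the link between the carbonyl carbon and the saturated carbon, which is the one bond that breaks: 24% into the stretch of the path in which the bonds change, the electronic energy at B3LYP-D3(BJ)/def2-SVP in the gas phase stands at 18.5 kcal/mol above the minimum at the reactant end of the path; C1-C8 is 1.83 Å long (bond order 0.70). The same link also offers a marker for the progress of the step: C1-C8 is half changed at 45% of the stretch of the path in which the bonds change.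

Where along this stretch does the transition state lie? The transition state comes at 60% of that stretch. The position of the saddle point on the path comes next: the blind forecast that the transition state would be central does not hold: judged by how far the bond changes have come, the transition state is late. How high is this saddle point above the reactant? The calculation gives a barrier in electronic energy above the minimum at the reactant end of the path at B3LYP-D3(BJ)/def2-SVP in the gas phase that comes to 29.4 kcal/mol. Beside it stands a barrier in electronic energy above the minimum at the reactant end of the path at ωB97M-V/def2-TZVP//B3LYP-D3(BJ)/def2-SVP in the gas phase that comes to 32.4 kcal/mol. On the height of the barrier, the blind forecast of 28.0 kcal/mol for the barrier in electronic energy above the minimum at the reactant end of the path at B3LYP-D3(BJ)/def2-SVP in the gas phase came out 1.4 kcal/mol too low, which counts as a hit. What does the whole course of the energy look like? The blind forecast that the path would run in one stage holds: the path runs in one stage.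

Beyond the saddle point the path goes on, and the atoms of the broken link are the ones to look at once more: 74% into the stretch of the path in which the bonds change, the electronic energy at B3LYP-D3(BJ)/def2-SVP in the gas phase stands at 28.3 kcal/mol above the minimum at the reactant end of the path; C1-C8 is 2.53 Å long (bond order 0.16). The point at 74% of that stretch is not the path's end: its energy stands 10.1 kcal/mol above the minimum at the product end of the path. Computed for the whole path is a reaction energy in electronic energy between the minima at the two ends of the path at B3LYP-D3(BJ)/def2-SVP in the gas phase that comes to 18.2 kcal/mol. At this level the step is more endothermic than the forecaster expected.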